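`F[C:4](=[CH2:2])[CH:9]=[O:7].C1C[CH:8]=[CH:3]O1`

New bonds to make: C2-C8 and O7-C3, reading `F[C:4](=[CH2:2])[CH:9]=[O:7].C1C[CH:8]=[CH:3]O1>>F[C:4]1=[CH:9][O:7][C@@H:3]2OCC[C@@H:8]2[CH2:2]1`.

As drawn, from left to right, this step is a hetero-Diels-Alder reaction of a heterodiene with an alkene.

On the left, `[CH2:2]=[C:4](F)[CH:9]=[O:7]` is a three-carbon aldehyde: C9 is the aldehyde carbon, double-bonded to O7 and joined to C4, and C4 bears the fluorine and is double-bonded to the methylene end C2. Its partner `[CH:8]1=[CH:3]OCC1` is a five-membered ring of four carbons and one oxygen, with a double bond between C8 and C3. C3 is attached to the ring oxygen, and C8 is attached to a ring methylene. On the right stands a single molecule, `F[C:4]1=[CH:9][O:7][C@@H:3]2OCC[C@@H:8]2[CH2:2]1`, which has a six-membered ring of C2, C4, C9, O7, C3 and C8, fused to the five-membered ring at C8-C3. Three drawn double bonds are gone: C2-C4 drops to a single bond, C9-O7 drops to a single bond, and C8-C3 drops to a single bond. C4-C9 rises to a double bond, and that double bond carries the fluorine at C4. C3 now has two oxygens on it, O7 and the ring oxygen, and O7 links C3 to C9. C2 is now a methylene between C4 and C8.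

The geometries come from B3LYP-D3(BJ)/def2-SVP and stay the same at both levels; a reaction energy is the difference between the separate, relaxed molecules of the two sides; the energies are electronic, in the gas phase. For this step the calculation gives a reaction energy of -33.9 kcal/mol at B3LYP-D3(BJ)/def2-SVP and of -26.8 kcal/mol at B3LYP-D3(BJ)/def2-TZVP; the shift is +7.1 kcal/mol. For this class (174 counted steps), the shift has its median at +7.1 kcal/mol; +6.6 kcal/mol to +7.9 kcal/mol holds eight of ten; this step is among those counted and lies inside that span. For a further step in this class, its reaction energy at B3LYP-D3(BJ)/def2-SVP plus 7.1 kcal/mol stands for the one at B3LYP-D3(BJ)/def2-TZVP, give or take 0.8 kcal/mol, that span's farthest reach from its median; the margin tells how well the one level can stand in for the other in this class, not how accurate either is. Worked on this step, -33.9 kcal/mol plus 7.1 kcal/mol makes -26.8 kcal/mol: the value at B3LYP-D3(BJ)/def2-TZVP, to the tenth.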